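`N#C[C:3]#[N+:1][O-:8].CC[C:7](C(C)(C)C)=[S:4]`

Let us put one position on the board: C7, the carbon of the thiocarbonyl group, and the group that we change on it. Four groups are tried there: ethyl, oxazol-2-yl, cyclopropyl and methoxymethyl. Here is the ethyl case as drawn: `N#C[C:3]#[N+:1][O-:8].CC[C:7](C(C)(C)C)=[S:4]>>CC[C@@:7]1(C(C)(C)C)[O:8][N:1]=[C:3](C#N)[S:4]1`. The other three partners are `CC(C)(C)C(=S)c1ncco1`, `CC(C)(C)C(=S)C1CC1` and `COCC(=S)C(C)(C)C`.

Every member shares the same reacting atoms. The small molecule `N#C[C:3]#[N+:1][O-:8]` has C3, N1 and O8 in a row, and a cyano group stands on C3. Its partner offers C7 and S4, joined by a double bond, and C7 bears a tert-butyl group in all four members. Two bonds form, C3-S4 and O8-C7, while S4-C7 drops to a single bond and N1-C3 drops from a triple to a double bond. At the transition state the reacting atoms form a ring of five atoms. The product ring holds C7, O8, N1, C3 and S4.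

What differs sits directly on C7, the atom that takes the new bond to O8. C3 and its cyano group stay the same throughout. Reading the drawings, we can sort the groups into two pairs. Ethyl and methoxymethyl both reach C7 through a methylene carbon of an open chain, and the methoxymethyl chain continues through an oxygen to a methyl group. Cyclopropyl and oxazol-2-yl both reach C7 through a ring carbon. Cyclopropyl is a three-membered carbon ring. Oxazol-2-yl is a five-membered ring, and its attached carbon lies between the ring nitrogen and the ring oxygen.

How high is the climb to each transition state, and which other quantity changes from member to member along with it?

The setting, unless another is named: electronic energy, ωB97M-V/def2-TZVP//B3LYP-D3(BJ)/def2-SVP, the gas phase, with a barrier measured from the separated molecules. For the climb itself, in rising order of the barrier in electronic energy above the separated molecules at ωB97M-V/def2-TZVP//B3LYP-D3(BJ)/def2-SVP in the gas phase: the methoxymethyl member, 4.3 kcal/mol, and the ethyl member, 5.0 kcal/mol, about the same; the oxazol-2-yl member, 6.1 kcal/mol, and the cyclopropyl member, 6.4 kcal/mol, about the same. Across the series the calculation finds a range of 2.1 kcal/mol between the lowest and the highest value of the barrier in electronic energy above the separated molecules at ωB97M-V/def2-TZVP//B3LYP-D3(BJ)/def2-SVP in the gas phase in the series.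

Now the reaction energies. In rising order of the reaction energy in electronic energy between the separate, relaxed molecules of the two sides at ωB97M-V/def2-TZVP//B3LYP-D3(BJ)/def2-SVP in the gas phase: the methoxymethyl member, -49.8 kcal/mol, and the ethyl member, -49.6 kcal/mol, about the same; the cyclopropyl member, -46.4 kcal/mol, and the oxazol-2-yl member, -46.1 kcal/mol, about the same. Does the reaction energy go along with the barrier here?

Among the four members, in every pair that differs in both, the lower barrier in electronic energy above the separated molecules at ωB97M-V/def2-TZVP//B3LYP-D3(BJ)/def2-SVP in the gas phase goes with the lower reaction energy between the separate, relaxed molecules of the two sides.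

We turn to the transition states themselves. The charges are IAO charges and the bond orders are of Wiberg's kind, in the IAO basis, at B3LYP-D3(BJ)/def2-SVP. Where do these structures stand on the path between the two sides? The transition state is early in all four members.

Which distances do we read at that point? We begin with the bond to sulfur: for C3-S4, in rising order of the length of C3-S4 at the transition state: the oxazol-2-yl member, 2.34 Å; the cyclopropyl member, 2.43 Å, and the ethyl member, 2.44 Å, and the methoxymethyl member, 2.46 Å, about the same. On the other side of the ring we read O8-C7. The optimised structures have an O8-C7 distance of 2.42 Å at the transition state of the methoxymethyl member and an O8-C7 distance of 2.45 Å at the transition state of the ethyl member. Beside them stand an O8-C7 distance of 2.50 Å at the transition state of the cyclopropyl member and an O8-C7 distance of 2.69 Å at the transition state of the oxazol-2-yl member. Does the O8-C7 distance at the transition state go along with the barrier?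

Among the four members, in every pair that differs in both, the lower barrier in electronic energy above the separated molecules at ωB97M-V/def2-TZVP//B3LYP-D3(BJ)/def2-SVP in the gas phase goes with the shorter O8-C7 distance at the transition state.

Now we look at the oxazol-2-yl member by itself. Of its two new bonds, which has come further? C3-S4 is further along than O8-C7 at the transition state of the oxazol-2-yl member.

That leaves the charges on the two atoms that begin as the thiocarbonyl group. What does S4 carry across the series? In rising order of the charge on S4 at the transition state: the cyclopropyl member, -0.07 e, and the ethyl member, -0.07 e, and the methoxymethyl member, -0.06 e, about the same; the oxazol-2-yl member, 0.03 e. And what about C7, where the varied group sits? In rising order of the charge on C7 at the transition state: the oxazol-2-yl member, -0.06 e; the methoxymethyl member, -0.03 e; the cyclopropyl member, 0.00 e, and the ethyl member, 0.00 e, about the same.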